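The question is how high the barrier of `CC/[N:6]=[C:8](\C)[O:1][C:7](=O)COC>>CC[N:6]([C:8](C)=[O:1])[C:7](=O)COC` stands, and which number that word means. N6 carries an ethyl group and is double-bonded to C8. C8 bears a methyl group and O1. O1 is joined to C7, a carbonyl carbon that carries a methoxymethyl group. In the product N6-C7 forms and O1-C7 breaks, C8-O1 rises to a double bond and C8-N6 drops to a single bond.

The step drawn here, read from left to right, is a Mumm rearrangement.

The forecaster pictured the nitrogen lone pair attacking C7 in one concerted shift. The forecaster reasoned that N6 would have to reach C7 at an angle far from ideal. It also expected a cost from lost conjugation of that lone pair during the approach, but this premise is mistaken: the imine-type lone pair is orthogonal to the C8-N6 π bond and has no π conjugation to lose. The forecaster judged that these costs would outweigh the help from the carbonyl group at C7. For the whole step the forecaster reasoned that two carbonyl groups on N6 should give a product below the reactant. It argued that two carbonyl groups and a single carbon-nitrogen bond should beat one carbonyl group, a carbon-nitrogen double bond and an ester linkage.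

For the numbers, energies are given in electronic energy at ωB97M-V/def2-TZVP//B3LYP-D3(BJ)/def2-SVP in the gas phase and a barrier is counted from the reactant at its lowest located minimum, unless something else is named. The calculation finds a barrier that comes to 17.7 kcal/mol above the reactant at its lowest located minimum, in electronic energy at ωB97M-V/def2-TZVP//B3LYP-D3(BJ)/def2-SVP in the gas phase. As for the height of the climb, the blind forecast of 30.0 kcal/mol for the barrier in electronic energy above the reactant at its lowest located minimum at ωB97M-V/def2-TZVP//B3LYP-D3(BJ)/def2-SVP in the gas phase was 12.3 kcal/mol too high.

The zero-point correction brings a barrier that comes to 16.7 kcal/mol above the reactant at its lowest located minimum, in electronic energy with zero-point energy at ωB97M-V/def2-TZVP//B3LYP-D3(BJ)/def2-SVP in the gas phase. Enthalpy brings a barrier that comes to 16.5 kcal/mol above the reactant at its lowest located minimum, in enthalpy at ωB97M-V/def2-TZVP//B3LYP-D3(BJ)/def2-SVP in the gas phase. At the level of the geometries, going from electronic energy to enthalpy at B3LYP-D3(BJ)/def2-SVP in the gas phase lowers the barrier, counted from the reactant at its lowest located minimum, by 1.2 kcal/mol. Free energy comes in with a barrier that comes to 16.8 kcal/mol above the reactant at its lowest located minimum, in free energy (harmonic, 1 atm) at ωB97M-V/def2-TZVP//B3LYP-D3(BJ)/def2-SVP in the gas phase. Going from electronic energy to free energy (harmonic, 1 atm) at B3LYP-D3(BJ)/def2-SVP in the gas phase moves the barrier, counted from the reactant at its lowest located minimum, by 0.9 kcal/mol: the two values count as about the same. A separate treatment of the low modes yields a barrier that comes to 16.8 kcal/mol above the reactant at its lowest located minimum, in free energy (low modes after Grimme, 1 atm) at ωB97M-V/def2-TZVP//B3LYP-D3(BJ)/def2-SVP in the gas phase.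

The standard state of a free energy for a dissolved species fixes the concentration to which that free energy refers. On this footing the harmonic treatment yields a barrier that comes to 16.8 kcal/mol above the reactant at its lowest located minimum, in free energy (harmonic, 1 M) at ωB97M-V/def2-TZVP//B3LYP-D3(BJ)/def2-SVP in the gas phase. The low-mode treatment on the same footing has a barrier that comes to 16.8 kcal/mol above the reactant at its lowest located minimum, in free energy (low modes after Grimme, 1 M) at ωB97M-V/def2-TZVP//B3LYP-D3(BJ)/def2-SVP in the gas phase.

The geometries now stay and the level changes. With the saddle point and the minima on both sides kept as optimised at B3LYP-D3(BJ)/def2-SVP, the barrier in electronic energy above the reactant at its lowest located minimum in the gas phase comes to 16.5 kcal/mol at B3LYP-D3(BJ)/def2-SVP, 16.7 kcal/mol at B3LYP/6-31G(d), 15.4 kcal/mol at PBE0-D3(BJ)/def2-TZVP, 17.0 kcal/mol at ωB97X-D/6-311+G(d,p) and 17.7 kcal/mol at ωB97M-V/def2-TZVP. Taken one at a time, going from B3LYP-D3(BJ)/def2-SVP to PBE0-D3(BJ)/def2-TZVP//B3LYP-D3(BJ)/def2-SVP, in electronic energy in the gas phase, lowers the barrier, counted from the reactant at its lowest located minimum, by 1.1 kcal/mol. For the smaller basis, going from B3LYP-D3(BJ)/def2-SVP to B3LYP/6-31G(d)//B3LYP-D3(BJ)/def2-SVP, in electronic energy in the gas phase, moves the barrier, counted from the reactant at its lowest located minimum, by 0.2 kcal/mol: the two values count as about the same (this shift includes the effect of dropping the dispersion correction). Likewise, going from B3LYP-D3(BJ)/def2-SVP to ωB97X-D/6-311+G(d,p)//B3LYP-D3(BJ)/def2-SVP, in electronic energy in the gas phase, moves the barrier, counted from the reactant at its lowest located minimum, by 0.5 kcal/mol: the two values count as about the same.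

The path ends with a reaction energy of -16.0 kcal/mol between the minima at the two ends of the path, in electronic energy at ωB97M-V/def2-TZVP//B3LYP-D3(BJ)/def2-SVP in the gas phase. A second value is a reaction energy of -17.4 kcal/mol between the minima at the two ends of the path, in electronic energy at B3LYP-D3(BJ)/def2-SVP in the gas phase. The third value is a reaction energy of -17.1 kcal/mol between the reactant and the product, each at its lowest located minimum, in electronic energy at ωB97M-V/def2-TZVP//B3LYP-D3(BJ)/def2-SVP in the gas phase. The blind forecast of -15.0 kcal/mol for the reaction energy in electronic energy between the reactant and the product, each at its lowest located minimum at ωB97M-V/def2-TZVP//B3LYP-D3(BJ)/def2-SVP in the gas phase was 2.1 kcal/mol too high.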